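Start with what the forecaster could see: the reaction `C[N+:6](=[CH2:1])[N-:5]C(=O)c1ccccc1.FC(F)[C:3]#[CH:7]>>C[N:6]1[CH2:1][CH:7]=[C:3](C(F)F)[N:5]1C(=O)c1ccccc1`, the bonds that change, the level, the medium and the question asked. What it lacked was every number of the calculation.

As drawn, from left to right, this step is a 1,3-dipolar cycloaddition of an azomethine imine to an alkyne. Partner A is `[CH2:1]=[N+:6](C)[N-:5]C(=O)c1ccccc1`, which bears C1, N5 and N6, and partner B is `[CH:7]#[C:3]C(F)F`, which bears C3 and C7.

What can be read off the drawing? In partner A, C1 is a methylene end doubly bonded to N6, which carries a formal positive charge and a methyl group. N6 is joined to N5, which carries a formal negative charge and a benzoyl group. In partner B, C7 is the terminal carbon of the triple bond and C3 carries the difluoromethyl group. Two bonds form, C1-C7 and N5-C3. The C1-N6 double bond drops to a single bond, and the triple bond between C7 and C3 becomes a double bond. The product is a five-membered ring with two adjacent nitrogens.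

What might one make of these structures with no numbers at hand? The forecaster reasoned that the benzoyl group would pull density from N5 and make that nitrogen a poorer nucleophile. It reasoned that the difluoromethyl group would make C3 the more electrophilic carbon, which is probably mistaken, as such a group usually makes the far carbon, C7, the more electrophilic one. It mistook C1 for the more electron-rich end of the dipole, which in an azomethine imine is the end nitrogen, N5, and expected C7 to take the attack of C1. The forecaster concluded that C1-C7 should be short at the saddle point and that N5-C3 should still be long. The forecaster argued that the barrier should depend on how well the frontier orbitals of the two partners match. It expected a well-placed highest occupied orbital on partner A to meet an electron-poor partner B, and it guessed the barrier from that pairing. The forecaster expected a strongly downhill step with forming bonds still long at the saddle point. It concluded that the transition state should lie early.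

Each of those claims needs its own test. Where do the two new bonds stand at the saddle point? The optimised structure has a C1-C7 distance of 2.18 Å at the transition state, and the forecast of 2.20 Å for C1-C7 is 0.02 Å longer than the calculated value and counts as a hit. The second new bond appears as an N5-C3 distance of 2.38 Å. The forecast of 2.55 Å for N5-C3 is 0.17 Å longer than the calculated value. What yardstick do those distances need? The finished ring supplies one, with a C1-C7 distance of 1.51 Å at the product end of the path and an N5-C3 distance of 1.42 Å.

What do the frontier orbitals of the separate partners offer? The gap from the HOMO of partner B to the LUMO of partner A at B3LYP-D3(BJ)/def2-SVP, 6.5 eV, is larger than the gap from the HOMO of partner A to the LUMO of partner B at B3LYP-D3(BJ)/def2-SVP, 6.0 eV.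

How high is the barrier, then? One convention covers the energies here: unless something else is named, barriers are counted from the separated molecules and given in electronic energy, in the gas phase, at ωB97M-V/def2-TZVP//B3LYP-D3(BJ)/def2-SVP. What does the saddle point cost each partner, and what does their contact pay back? The 13.6 kcal/mol of electronic energy to distort partner A, the 9.3 kcal/mol of electronic energy to distort partner B and the electronic interaction energy of -18.8 kcal/mol between them add up to the barrier of 4.1 kcal/mol in electronic energy above the separated molecules at B3LYP-D3(BJ)/def2-SVP in the gas phase. Recounted for the same saddle point, the calculation arrives at a barrier that comes to 9.9 kcal/mol in electronic energy above the separated molecules at ωB97M-V/def2-TZVP//B3LYP-D3(BJ)/def2-SVP in the gas phase. The blind forecast of 13.5 kcal/mol for the barrier in electronic energy above the separated molecules at ωB97M-V/def2-TZVP//B3LYP-D3(BJ)/def2-SVP in the gas phase lies 3.6 kcal/mol over the calculated value.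

And the energy of the whole step? The calculation has a -63.7 kcal/mol reaction energy in electronic energy between the separate, relaxed molecules of the two sides at ωB97M-V/def2-TZVP//B3LYP-D3(BJ)/def2-SVP in the gas phase.

One question remains: how far along the path does the saddle point stand? By bond order is meant the Wiberg bond order in the IAO basis, by charge the IAO charge, at B3LYP-D3(BJ)/def2-SVP. The new bonds appear as C1-C7 with a bond order of 0.33 at the transition state and N5-C3 with a bond order of 0.22. The bonds already drawn appear as C1-N6 with a bond order of 1.42 and C7-C3 with a bond order of 2.54. How much charge has crossed between the partners by then? Partner A has given up 0.08 e of charge at the transition state, and partner B has taken up 0.08 e of charge at the transition state. What does the path look like as a whole? Along the path the bonds change in one stage. Bond by bond, C1-C7 has made 32% of its change in bond order at the transition state, and N5-C3 has made 20% of its change in bond order. The two forming bonds have made 26% of their change in bond order on average. The blind forecast that the transition state would be early holds: the saddle point is early.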